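`COC(OC)/[CH:4]=[CH:9]/[CH2:8][SiH2:6]C>>COC(OC)[C@@H:4]([CH:9]=[CH2:8])[SiH2:6]C`

`C[SiH2:6][CH2:8]/[CH:9]=[CH:4]/c1ccc(F)cc1>>C[SiH2:6][C@H:4](c1ccc(F)cc1)[CH:9]=[CH2:8]`

Read from left to right, both reactions drawn here are of one class: each is a 1,3-silyl shift of an allylsilane.

What stays the same in both reactions is the reacting frame: a chain of three carbons, C8, C9 and C4, with a double bond between C9 and C4 and a silicon atom, Si6, on the methylene carbon C8. In each reactant, Si6 carries one methyl group and two hydrogens. In the dimethoxymethyl member and the 4-fluorophenyl member alike, the Si6-C4 bond forms and the Si6-C8 bond breaks. In the same step, C9-C4 drops to a single bond and C8-C9 rises to a double bond. The one group that is changed sits on C4, an atom that gains a bond to silicon. In the dimethoxymethyl member, C4 bears a carbon that holds two methoxy groups and one hydrogen. In the 4-fluorophenyl member, C4 bears a benzene ring with fluorine on the ring carbon opposite the point of attachment. In each product, C4 is a saturated carbon bonded to Si6, C9, one hydrogen and the changed group, and C9 and C8 form a terminal vinyl group. Si6 sits at the other end of the three-carbon chain, still with its methyl group and two hydrogens.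

No structure is optimised anew for the other kind of energy: geometries and harmonic frequencies are those of B3LYP-D3(BJ)/def2-SVP; the numbers compared are barriers at B3LYP-D3(BJ)/def2-SVP in the gas phase; both members' barriers are counted from the reactant at its lowest located minimum; at 1.0 kcal/mol or less a gap counts as too close to call; 298.15 K and 1 atm, ideal gas, are the conditions of the free energies.

In electronic energy the calculation gives 50.5 kcal/mol for the dimethoxymethyl member and 47.9 kcal/mol for the 4-fluorophenyl member; the 4-fluorophenyl member's is the lower by 2.6 kcal/mol.

The dimethoxymethyl member's barrier stands at 50.3 kcal/mol and the 4-fluorophenyl member's at 48.2 kcal/mol in free energy: the 4-fluorophenyl member has the lower one, by 2.1 kcal/mol.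

With the change of the kind of energy the dimethoxymethyl member's barrier moves by -0.2 kcal/mol and the 4-fluorophenyl member's by +0.3 kcal/mol; taken as the 4-fluorophenyl member's barrier less the dimethoxymethyl member's, the gap is -2.6 kcal/mol in electronic energy and -2.1 kcal/mol in free energy, a move of 0.5 kcal/mol.

Across 245 counted pairs of 186 reactions in this class, a single barrier moves by a median of 0.4 kcal/mol, the gap of a pair by a median of 0.3 kcal/mol, signs left aside; eight of ten gaps keep within 0.6 kcal/mol; counted over the 158 pairs whose gap is called in electronic energy: the same order in free energy in 145, the other order in none, too close to call in 13; this pair is among those counted.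

Should a further pair of this class come up, the gap in electronic energy stands for the gap in free energy, give or take 0.6 kcal/mol in eight cases of ten; a single barrier moves further, though by less than twice as much: 0.4 kcal/mol in the median against 0.3 kcal/mol; how true the harmonic treatment is lies outside these numbers.

This pair's gap moves by 0.5 kcal/mol, within the 0.6 kcal/mol that eight of ten keep; the 4-fluorophenyl member has the lower barrier in electronic energy and in free energy alike: the order holds.

How often such an estimate holds was counted on some computed cases of the class; for further cases it may hold less often.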